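`[BH3-:3][NH3+:5].CC(C)(c1ccco1)[CH:2]=[O:1]>>[BH2:3][NH2:5].CC(C)(c1ccco1)[CH2:2][OH:1]`

`[BH3-:3][NH3+:5].CC(C)(Cl)[CH:2]=[O:1]>>[BH2:3][NH2:5].CC(C)(Cl)[CH2:2][OH:1]`

The pair shown is made of two reactions of a single class: from left to right as drawn, a transfer of two hydrogens from an amine borane to a carbonyl group each time.

The single change between the two structures is one group: the 2-furyl member carries a five-membered furan ring, joined through the ring carbon beside the ring oxygen, at the place where the chloro member carries a chlorine atom. On the left-hand side of each reaction stand two molecules. One is the amine borane, drawn with a formal negative charge on B3 and a formal positive charge on N5. The other is an aldehyde, whose carbon C2 is doubly bonded to O1. On the right-hand side stand an uncharged partner, in which B3 is bonded to N5, and a primary alcohol. For both members the bonds H5-O1 and H3-C2 are new, while H5-N5 and B3-H3 are gone. C2-O1 drops to a single bond. The changed group sits on neither C2 nor O1. It stands on a carbon bonded to C2: next to C2 on the left-hand side, where C2 is the aldehyde carbon, and next to C2 on the right-hand side, where C2 carries the hydroxyl group.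

A reaction energy is, for both members, the difference between the separate, relaxed molecules of the two sides, left-hand side subtracted from right-hand side; the reaction energies compared come from the single level B3LYP-D3(BJ)/def2-SVP, for the gas phase; the structures of reactants and products were optimised once, at B3LYP-D3(BJ)/def2-SVP, and their harmonic frequencies come from that level too; lower means further towards the negative; at 1.0 kcal/mol or less apart, two reaction energies are too close to call; free energy is meant at 298.15 K, with each molecule as an ideal gas at 1 atm.

The 2-furyl member has a reaction energy of -23.9 kcal/mol in electronic energy, the chloro member one of -26.0 kcal/mol, so that the chloro member lies 2.1 kcal/mol lower.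

The reaction energies in free energy are -21.2 kcal/mol (the 2-furyl member) and -23.5 kcal/mol (the chloro member): a difference of 2.3 kcal/mol, and the chloro member lies lower.

On paper, the chloro member's reaction forwards and the 2-furyl member's backwards add up to an exchange, whose energy is the chloro member's reaction energy less the 2-furyl member's.

From electronic energy to free energy, +2.7 kcal/mol is the shift of the 2-furyl member's reaction energy and +2.5 kcal/mol that of the chloro member's; the difference between the two changes by 0.2 kcal/mol, from -2.1 kcal/mol to -2.3 kcal/mol.

For this class the count runs over 271 pairs, which draw on 249 reactions: one reaction energy shifts by 2.0 kcal/mol and a pair's difference by 0.4 kcal/mol (median sizes); in eight pairs out of ten the difference changes by 0.8 kcal/mol at most; a lower member is named in electronic energy in 198 pairs; in free energy that member stays lower in 184, gives way in none, and the call is too close in 14; this pair is part of that count.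

If a further pair from the class is to be judged, the difference in electronic energy is kept as the estimate in free energy, with 0.8 kcal/mol either way covering eight cases out of ten; in 184 of the 198 ranked pairs the lower member stays the same; the 0.4 kcal/mol of a difference compares with 2.0 kcal/mol for a reaction energy on its own: at least double; the counts compare one setting with the other and give no verdict on the harmonic treatment.

Carried over unchanged, this pair's difference would be off by 0.2 kcal/mol, within the 0.8 kcal/mol allowed; and the chloro member keeps the lower reaction energy from electronic energy to free energy.

How often such an estimate holds was counted on some computed cases of the class; for further cases it may hold less often.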